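`N[C:3](=O)[CH2:7][CH2:9][CH2:4][OH:2]>>[CH2:7]=[CH2:9].[O:2]=[CH2:4].N[CH:3]=O` Which has come furthest at the transition state: the bond between the amide carbonyl carbon and its neighbouring methylene group, or another of the bonds that form or break?

As drawn, a primary amide and a hydroxyl group end a chain of three methylene groups, which falls apart into ethene, formaldehyde and formamide. C3-H2 forms; O2-H2, C9-C4 and C3-C7 break. In the calculation, the product end of the path is one complex in which the product molecules lie side by side.

The Wiberg bond orders (IAO basis, at B3LYP-D3(BJ)/def2-SVP) of the bonds that change, each at the reactant end of the path, at the transition state and at the product end: C3-H2 0.00, 0.54, 0.89; O2-H2 0.78, 0.31, 0.00; C9-C4 1.00, 0.58, 0.01; C3-C7 0.97, 0.24, 0.00; C4-O2 1.01, 1.35, 1.96; C7-C9 1.00, 1.40, 2.01. C3-C7 joins the amide carbonyl carbon to the chain, C9-C4 joins the middle methylene group to the carbon that bears the hydroxyl group, and of the bonds that form or break, C3-C7, which breaks, has come furthest at the transition state, 75% of its change in bond order, and C9-C4, which breaks, least, 43%. A synchronicity of 1 would mean that the bonds that form or break (C3-H2, O2-H2, C9-C4 and C3-C7) have all gone through the same share of their change in bond order at the transition state; it is 0.91, and the bonds that only change their order are not counted in it. O2-H2 makes up 57% of the stretching of the four forming and breaking bonds in the transition state's imaginary mode (1110i cm-1): the largest share.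

Again reactant end, transition state, product end of the path: the named atoms' IAO charges, at B3LYP-D3(BJ)/def2-SVP, in e: H2 0.33, 0.20, 0.08; O2 -0.56, -0.49, -0.36; C4 -0.02, 0.03, 0.15; C9 -0.25, -0.30, -0.29; C7 -0.28, -0.21, -0.27; C3 0.44, 0.32, 0.32. H2 is the hydroxyl hydrogen of the drawing, C3 the carbonyl carbon of the amide group that holds it in formamide, and the two largest shifts toward negative charge among the named atoms on the way to the transition state are H2's and C3's: 0.13 e and 0.12 e. Added up over the changing bonds that end at one atom, the Wiberg orders at the reactant end of the path, at the transition state and at the product end come to: H2 (C3-H2 and O2-H2): 0.78, 0.85, 0.89, at the transition state neither lowest nor highest by as much as 0.10; C3 (C3-H2 and C3-C7): 0.97, 0.78, 0.89, lowest at the transition state.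

For the fragmentation of the amide-bearing chain the computed path has a barrier in electronic energy above the minimum at the reactant end of the path at ωB97M-V/def2-TZVP//B3LYP-D3(BJ)/def2-SVP in the gas phase that comes to 98.4 kcal/mol.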